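`C/[CH:7]=[N+:2](/C)[O-:1].C[C:5]#[C:6]Br`

Two bonds have to be made: C7-C5 forms and O1-C6 forms. Nothing is marked as breaking. I note that and move on.

Now the molecules. One is `C/[CH:7]=[N+:2](/C)[O-:1]`. O1 carries the negative formal charge, N2 the positive one, and C7 is double-bonded to N2. The other is `C[C:5]#[C:6]Br`. C5 bears a methyl group, C6 bears the bromine, and a triple bond joins them.

I draw the product: `C[C@H:7]1[N:2](C)[O:1][C:6](Br)=[C:5]1C`. I trace its ring: C7, N2, O1, C6, C5, back to C7. Five atoms as drawn. C7-N2 drops to a single bond. C5-C6 is a double bond in the product, with the bromine still on C6, next to O1. The formal charges on N2 and O1 are gone.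

At the saddle point the reacting atoms form a ring of five atoms. I take that as given.

The saddle point and the minima on both sides were optimised at B3LYP-D3(BJ)/def2-SVP. Every other level is a single point on those geometries. I keep that in mind for all that comes.

What is open? How high is the barrier at the geometry's own level? What does each of the other levels give for it? What is the reaction energy at each? Which way does each shift go, and by how much?

I need a convention for the energies: barriers are counted from the separated molecules; unless something else is named they are given in electronic energy, in the gas phase, at B3LYP-D3(BJ)/def2-SVP.

Barriers now, one statement for the three levels: with the saddle point and the minima on both sides kept as optimised at B3LYP-D3(BJ)/def2-SVP, the barrier in electronic energy above the separated molecules in the gas phase comes to 11.4 kcal/mol at B3LYP-D3(BJ)/def2-SVP, 17.8 kcal/mol at M06-2X/def2-TZVP and 16.2 kcal/mol at ωB97M-V/def2-TZVP.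

Now the reaction energies, level by level. For the geometry's own level the calculation finds a reaction energy in electronic energy between the separate, relaxed molecules of the two sides at B3LYP-D3(BJ)/def2-SVP in the gas phase that comes to -49.9 kcal/mol. Next I write down a reaction energy in electronic energy between the separate, relaxed molecules of the two sides at M06-2X/def2-TZVP//B3LYP-D3(BJ)/def2-SVP in the gas phase that comes to -47.8 kcal/mol. The third entry is a reaction energy in electronic energy between the separate, relaxed molecules of the two sides at ωB97M-V/def2-TZVP//B3LYP-D3(BJ)/def2-SVP in the gas phase that comes to -51.5 kcal/mol.

Only the shifts of the barrier remain, in the same order of levels. For one, in electronic energy in the gas phase, the change from B3LYP-D3(BJ)/def2-SVP to M06-2X/def2-TZVP//B3LYP-D3(BJ)/def2-SVP raises the barrier, counted from the separated molecules, by 6.4 kcal/mol. For the other, in electronic energy in the gas phase, the change from B3LYP-D3(BJ)/def2-SVP to ωB97M-V/def2-TZVP//B3LYP-D3(BJ)/def2-SVP raises the barrier, counted from the separated molecules, by 4.7 kcal/mol.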